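`C[C:5]#[N+:10][N-:9]/[CH:1]=[C:4](/C#N)[CH3:3]`

Two bonds get made or broken in this step: H3-C3 breaks and H3-C5 forms, as drawn in `C[C:5]#[N+:10][N-:9]/[CH:1]=[C:4](/C#N)[CH3:3]>>C/[CH:5]=[N:10]/[N:9]=[CH:1]\[C:4](C#N)=[CH2:3]`. The step drawn here, read from left to right, is a [1,6] shift of hydrogen from a methyl group, cis to the dipole on the far carbon of the vinyl group, to the nitrile carbon of an N-vinyl nitrile imine, giving an azine. This shift is one of two rival steps of this nitrile imine, and this calculation does not show it to beat the other, ring closure to a 4H-pyrazole.

Now read the drawing. H3 sits on C3, the methyl carbon attached to C4. C4 also carries the cyano group and is double-bonded to C1, and C1 is attached to N9. N9 carries the formal minus charge and its neighbour N10 the formal plus. N10 is triple-bonded to C5, which bears the other methyl group. In the product C5 holds the former H3 and keeps that methyl group, C3 is a methylene end, and the formal charges are gone. The chain between the two carbons has to reorganise: C3-C4 rises to a double bond, C4-C1 drops to a single bond, C1-N9 rises to a double bond, and N10-C5 goes from triple to double as drawn.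

That leaves plain questions. Where does H3 sit on its way across? Has one of its two bonds come further than the other? How far has the chain moved by then?

By bond order is meant the Wiberg bond order in the IAO basis, by charge the IAO charge, at B3LYP-D3(BJ)/def2-SVP. H3 begins with an H3-C3 distance of 1.10 Å at the reactant end of the path. The saddle point has lengths of 1.35 Å for H3-C5 and 1.36 Å for H3-C3 at the transition state, and the product carries an H3-C5 distance of 1.10 Å at the product end of the path. At the saddle point the calculation finds an H3-C5 bond order of 0.45 at the transition state and an H3-C3 bond order of 0.47. H3-C5 stands at 48% of its change in bond order, and H3-C3 stands at 50% of its change in bond order. H3-C3 and H3-C5 are about equally far along at the transition state.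

Along the chain, the same structure has a C3-C4 bond order of 1.26 at the transition state and a C4-C1 bond order of 1.38. Next along come a C1-N9 bond order of 1.40 and an N10-C5 bond order of 1.99.

Does H3 carry charge across with it? It holds 0.13 e on H3 at the reactant end of the path and 0.12 e on H3 at the transition state.

Where on the way does the saddle point lie, and does the path stop anywhere? The transition state is central, and the path runs in one stage.

How high is the climb? Unless the sentence names something else, read every energy as free energy (harmonic, 1 M) at ωB97M-V/def2-TZVP on geometries from B3LYP-D3(BJ)/def2-SVP in the gas phase and every barrier as measured from the minimum at the reactant end of the path. Keeping the structures of the saddle point and of the minima on both sides as B3LYP-D3(BJ)/def2-SVP gave them, the barrier in free energy (harmonic, 1 M) above the minimum at the reactant end of the path in the gas phase is 24.6 kcal/mol at B3LYP-D3(BJ)/def2-SVP, 23.8 kcal/mol at B3LYP-D3(BJ)/6-31G(d), 29.5 kcal/mol at M06-2X/def2-TZVP, 26.7 kcal/mol at ωB97X-D/def2-SVP and 27.1 kcal/mol at ωB97M-V/def2-TZVP.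

What does a surrounding medium do to that climb? The barrier, counted from the minimum at the reactant end of the path, rises by 2.3 kcal/mol on the way from the gas phase into the SMD (solvation model based on density) continuum model of toluene, at B3LYP-D3(BJ)/def2-SVP, in electronic energy. The barrier, counted from the minimum at the reactant end of the path, rises by 3.7 kcal/mol on the way from the gas phase into the SMD (solvation model based on density) continuum model of acetonitrile, at B3LYP-D3(BJ)/def2-SVP, in electronic energy.

Where does the step end? The azine comes out with a reaction energy of -17.6 kcal/mol at ωB97M-V/def2-TZVP//B3LYP-D3(BJ)/def2-SVP in the gas phase, in free energy (harmonic, 1 M), between the minima at the two ends of the path.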